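Start with what the drawing shows. In `c1ccc(O[C:5]([CH2:4][O:9][CH:6]=[CH2:7])=[CH2:1])cc1` the carbon C5 bears a phenoxy group, a terminal methylene C1 by a double bond, and the methylene C4. C4 is bonded to the ether oxygen O9, and O9 carries the vinyl group made of C6 and C7. The product `c1ccc(O[C:5](=[CH2:4])[CH2:1][CH2:7][CH:6]=[O:9])cc1` has an aldehyde at C6 and keeps the phenoxy group on C5. So C7-C1 forms and O9-C4 breaks. C6-O9 rises to a double bond and C4-C5 rises to a double bond. C7-C6 drops to a single bond and C5-C1 drops to a single bond. At the saddle point the reacting atoms form a ring of six atoms, in the boat shape.

How high is the barrier? Before any answer, a sceptic asks what kind of energy is meant, counted from where, and by which method. The convention comes before the energies: what follows is electronic energy at ωB97M-V/def2-TZVP on geometries from B3LYP-D3(BJ)/def2-SVP in the gas phase wherever nothing else is named, with each barrier counted from the reactant at its lowest located minimum. Under that convention the saddle point stands at a barrier of 38.3 kcal/mol in electronic energy above the reactant at its lowest located minimum at ωB97M-V/def2-TZVP//B3LYP-D3(BJ)/def2-SVP in the gas phase.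

What happens once the vibrations are counted? With zero-point energy the calculation gives a barrier of 36.8 kcal/mol in electronic energy with zero-point energy above the reactant at its lowest located minimum at ωB97M-V/def2-TZVP//B3LYP-D3(BJ)/def2-SVP in the gas phase. The thermal terms come next and lead to a barrier of 36.3 kcal/mol in enthalpy above the reactant at its lowest located minimum at ωB97M-V/def2-TZVP//B3LYP-D3(BJ)/def2-SVP in the gas phase. What does the entropy term do? The harmonic treatment yields a barrier of 38.3 kcal/mol in free energy (harmonic, 1 atm) above the reactant at its lowest located minimum at ωB97M-V/def2-TZVP//B3LYP-D3(BJ)/def2-SVP in the gas phase.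

Are the softest vibrations handled well as harmonic oscillators? The treatment after Grimme places each vibration's entropy between that of a harmonic oscillator and that of a free rotor, closer to the rotor the softer the vibration is, while zero-point energy and enthalpy stay harmonic. As for its effect, going from electronic energy to free energy (low modes after Grimme, 1 atm) at B3LYP-D3(BJ)/def2-SVP in the gas phase moves the barrier, counted from the reactant at its lowest located minimum, by 0.7 kcal/mol, which counts as about the same.

How does the answer depend on the method, with the geometries held fixed? Side by side, keeping the structures of the saddle point and of the minima on both sides as B3LYP-D3(BJ)/def2-SVP gave them, the barrier in electronic energy above the reactant at its lowest located minimum in the gas phase is 32.7 kcal/mol at B3LYP-D3(BJ)/def2-SVP, 30.6 kcal/mol at B3LYP-D3(BJ)/6-31G(d), 31.1 kcal/mol at B3LYP-D3(BJ)/def2-TZVP, 34.2 kcal/mol at PBE0-D3(BJ)/def2-TZVP and 38.3 kcal/mol at ωB97M-V/def2-TZVP. Against the geometry's own level, going from B3LYP-D3(BJ)/def2-SVP to B3LYP-D3(BJ)/6-31G(d)//B3LYP-D3(BJ)/def2-SVP, in electronic energy in the gas phase, lowers the barrier, counted from the reactant at its lowest located minimum, by 2.1 kcal/mol. With the same functional, going from B3LYP-D3(BJ)/def2-SVP to B3LYP-D3(BJ)/def2-TZVP//B3LYP-D3(BJ)/def2-SVP, in electronic energy in the gas phase, lowers the barrier, counted from the reactant at its lowest located minimum, by 1.6 kcal/mol. With another functional, going from B3LYP-D3(BJ)/def2-SVP to PBE0-D3(BJ)/def2-TZVP//B3LYP-D3(BJ)/def2-SVP, in electronic energy in the gas phase, raises the barrier, counted from the reactant at its lowest located minimum, by 1.5 kcal/mol.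

What does a surrounding medium do? For toluene, going from the gas phase to the SMD (solvation model based on density) continuum model of toluene at B3LYP-D3(BJ)/def2-SVP, in electronic energy, lowers the barrier, counted from the reactant at its lowest located minimum, by 1.1 kcal/mol. For acetonitrile, going from the gas phase to the SMD (solvation model based on density) continuum model of acetonitrile at B3LYP-D3(BJ)/def2-SVP, in electronic energy, lowers the barrier, counted from the reactant at its lowest located minimum, by 1.8 kcal/mol.

One item is still open, the standard state. With the low modes treated after Grimme, the step has a barrier of 37.6 kcal/mol in free energy (low modes after Grimme, 1 M) above the reactant at its lowest located minimum at ωB97M-V/def2-TZVP//B3LYP-D3(BJ)/def2-SVP in the gas phase.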